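Let us read off what stands on the reacting atoms in `C[C:1](=[O:10])[C:7](C1CCCC1)=[C:3]=[O:9].C[C:6]#[CH:2]>>C[c:1]1[o:10][cH:2][c:6](C)[c:3](=[O:9])[c:7]1C1CCCC1`. C1 carries a methyl group and the carbonyl oxygen O10, and it is bonded to C7. C7 carries the cyclopentyl group and is bonded to C3, and C3 carries O9. In the alkyne, C6 carries the methyl group and C2 carries the hydrogen. Two bonds form, O10-C2 and C3-C6. The product as drawn has a six-membered ring with one oxygen in it.

The step drawn here, read from left to right, is a [4+2] cycloaddition of an alpha-oxoketene with an alkyne to a 4H-pyran-4-one.

So what do we mean when we say "the barrier" of this step? How high is it, and how far does the number move when we change what we count? We need a convention on the board: unless something else is named, an energy here is an electronic energy at ωB97M-V/def2-TZVP on geometries from B3LYP-D3(BJ)/def2-SVP in the gas phase, and a barrier is counted from the separated molecules. The calculation gives a 26.9 kcal/mol barrier in electronic energy above the separated molecules at ωB97M-V/def2-TZVP//B3LYP-D3(BJ)/def2-SVP in the gas phase.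

Now we go through the kinds of energy, one at a time. The zero-point term brings us to a 28.0 kcal/mol barrier in electronic energy with zero-point energy above the separated molecules at ωB97M-V/def2-TZVP//B3LYP-D3(BJ)/def2-SVP in the gas phase. Beside it we note that going from electronic energy to electronic energy with zero-point energy at B3LYP-D3(BJ)/def2-SVP in the gas phase raises the barrier, counted from the separated molecules, by 1.1 kcal/mol.

The enthalpy of activation is the difference in enthalpy between the saddle point and the separated molecules. For this kind of energy we write down a 27.5 kcal/mol barrier in enthalpy above the separated molecules at ωB97M-V/def2-TZVP//B3LYP-D3(BJ)/def2-SVP in the gas phase. We also note that going from electronic energy to enthalpy at B3LYP-D3(BJ)/def2-SVP in the gas phase moves the barrier, counted from the separated molecules, by 0.6 kcal/mol, which counts as about the same.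

Free energy is next on the board, as a 39.3 kcal/mol barrier in free energy (harmonic, 1 atm) above the separated molecules at ωB97M-V/def2-TZVP//B3LYP-D3(BJ)/def2-SVP in the gas phase. Its shift is plain too: going from electronic energy to free energy (harmonic, 1 atm) at B3LYP-D3(BJ)/def2-SVP in the gas phase raises the barrier, counted from the separated molecules, by 12.4 kcal/mol. What about the treatment of the low modes? Here we have a 39.9 kcal/mol barrier in free energy (low modes after Grimme, 1 atm) above the separated molecules at ωB97M-V/def2-TZVP//B3LYP-D3(BJ)/def2-SVP in the gas phase. The matching shift reads like this: going from electronic energy to free energy (low modes after Grimme, 1 atm) at B3LYP-D3(BJ)/def2-SVP in the gas phase raises the barrier, counted from the separated molecules, by 13.0 kcal/mol.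

That leaves the standard state. With harmonic modes we write a 37.4 kcal/mol barrier in free energy (harmonic, 1 M) above the separated molecules at ωB97M-V/def2-TZVP//B3LYP-D3(BJ)/def2-SVP in the gas phase. The shift is that going from electronic energy to free energy (harmonic, 1 M) at B3LYP-D3(BJ)/def2-SVP in the gas phase raises the barrier, counted from the separated molecules, by 10.5 kcal/mol. With the low modes treated as before we write a 38.0 kcal/mol barrier in free energy (low modes after Grimme, 1 M) above the separated molecules at ωB97M-V/def2-TZVP//B3LYP-D3(BJ)/def2-SVP in the gas phase. There the shift is that going from electronic energy to free energy (low modes after Grimme, 1 M) at B3LYP-D3(BJ)/def2-SVP in the gas phase raises the barrier, counted from the separated molecules, by 11.1 kcal/mol.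

Now we hold the geometries still and change the method of the energy. With the saddle point and the minima on both sides kept as optimised at B3LYP-D3(BJ)/def2-SVP, the barrier in electronic energy above the separated molecules in the gas phase comes to 20.1 kcal/mol at B3LYP-D3(BJ)/def2-SVP, 18.4 kcal/mol at B3LYP-D3(BJ)/6-31G(d), 28.8 kcal/mol at M06-2X/def2-TZVP and 26.9 kcal/mol at ωB97M-V/def2-TZVP. Two of these we can also write as shifts. Set against B3LYP-D3(BJ)/def2-SVP, B3LYP-D3(BJ)/6-31G(d)//B3LYP-D3(BJ)/def2-SVP lowers the barrier, counted from the separated molecules, by 1.7 kcal/mol, both in electronic energy in the gas phase. Set against B3LYP-D3(BJ)/def2-SVP, M06-2X/def2-TZVP//B3LYP-D3(BJ)/def2-SVP raises the barrier, counted from the separated molecules, by 8.7 kcal/mol, both in electronic energy in the gas phase.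

What does a continuum around the molecules do to the barrier? Going from the gas phase to a conductor-like polarizable continuum model of toluene at B3LYP-D3(BJ)/def2-SVP, in electronic energy, raises the barrier, counted from the separated molecules, by 1.3 kcal/mol, and going from the gas phase to the SMD (solvation model based on density) continuum model of toluene at B3LYP-D3(BJ)/def2-SVP, in electronic energy, raises the barrier, counted from the separated molecules, by 1.6 kcal/mol. Going from the gas phase to a conductor-like polarizable continuum model of acetonitrile at B3LYP-D3(BJ)/def2-SVP, in electronic energy, raises the barrier, counted from the separated molecules, by 2.4 kcal/mol, and going from the gas phase to the SMD (solvation model based on density) continuum model of acetonitrile at B3LYP-D3(BJ)/def2-SVP, in electronic energy, raises the barrier, counted from the separated molecules, by 2.6 kcal/mol.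

Where does the step lead? The path ends with a -54.2 kcal/mol reaction energy in electronic energy between the minima at the two ends of the path at ωB97M-V/def2-TZVP//B3LYP-D3(BJ)/def2-SVP in the gas phase. We also have a -60.2 kcal/mol reaction energy in electronic energy between the minima at the two ends of the path at B3LYP-D3(BJ)/def2-SVP in the gas phase.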